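`C[CH:5]=[N+:6]=[N-:1].NC(=O)[CH:8]=[CH2:4]`

Five atoms carry all the bond changes at the saddle point: N1, N6, C5, C4 and C8, closed into a ring, with the amide carbonyl group s-cis to the reacting C4-C8 double bond. Three of them come from `C[CH:5]=[N+:6]=[N-:1]`, where C5 bears a methyl group, N6 has the formal positive charge and the terminal N1 the negative one. The other two come from `NC(=O)[CH:8]=[CH2:4]`, where C8 carries the amide group and C4 is the methylene end.

Reading the drawn structures forward: C5-C4 forms and N1-C8 forms. C5-N6 drops to a single bond, and C4-C8 drops to a single bond as well. What comes out is `C[C@@H:5]1[N:6]=[N:1][C@H:8](C(N)=O)[CH2:4]1`, with the methyl group still on C5 and the amide group still on C8, and with no formal charges left on the nitrogens.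

Note to self on how the energies are built. The saddle point and the minima on both sides were optimised at B3LYP-D3(BJ)/def2-SVP; every other level is a single point on those same geometries. The convention for everything below: the level is B3LYP-D3(BJ)/def2-SVP in the gas phase and the energies are given in electronic energy, unless something else is named; a barrier is counted from the separated molecules.

Questions to keep open while reading on. How does the barrier of this one step differ between the levels? Which way does each shift go, and by how much?

Shifts come before the barriers, starting with the level that keeps the same functional name. Here going from B3LYP-D3(BJ)/def2-SVP to B3LYP-D3(BJ)/6-31G(d)//B3LYP-D3(BJ)/def2-SVP, in electronic energy in the gas phase, lowers the barrier, counted from the separated molecules, by 1.1 kcal/mol. Next in line, going from B3LYP-D3(BJ)/def2-SVP to PBE0-D3(BJ)/def2-TZVP//B3LYP-D3(BJ)/def2-SVP, in electronic energy in the gas phase, moves the barrier, counted from the separated molecules, by 0.8 kcal/mol, which counts as about the same. Then the two levels that share the third functional name, one basis set after the other. For the one, going from B3LYP-D3(BJ)/def2-SVP to ωB97X-D/6-311+G(d,p)//B3LYP-D3(BJ)/def2-SVP, in electronic energy in the gas phase, raises the barrier, counted from the separated molecules, by 3.5 kcal/mol. For the other, going from B3LYP-D3(BJ)/def2-SVP to ωB97X-D/def2-TZVP//B3LYP-D3(BJ)/def2-SVP, in electronic energy in the gas phase, raises the barrier, counted from the separated molecules, by 5.3 kcal/mol.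

Now the heights of the barrier, level by level in that order: the barrier in electronic energy above the separated molecules in the gas phase, always with the saddle point and the minima on both sides as optimised at B3LYP-D3(BJ)/def2-SVP, comes to 2.3 kcal/mol at B3LYP-D3(BJ)/def2-SVP, 1.2 kcal/mol at B3LYP-D3(BJ)/6-31G(d), 3.1 kcal/mol at PBE0-D3(BJ)/def2-TZVP, 5.8 kcal/mol at ωB97X-D/6-311+G(d,p) and 7.6 kcal/mol at ωB97X-D/def2-TZVP.

The reaction energies get their own paragraph, same order of levels. At the geometry's own level the calculation finds a reaction energy of -38.4 kcal/mol in electronic energy between the separate, relaxed molecules of the two sides at B3LYP-D3(BJ)/def2-SVP in the gas phase. The single point beside it has a reaction energy of -41.8 kcal/mol in electronic energy between the separate, relaxed molecules of the two sides at B3LYP-D3(BJ)/6-31G(d)//B3LYP-D3(BJ)/def2-SVP in the gas phase. The next entry is a reaction energy of -44.1 kcal/mol in electronic energy between the separate, relaxed molecules of the two sides at PBE0-D3(BJ)/def2-TZVP//B3LYP-D3(BJ)/def2-SVP in the gas phase. Then comes a reaction energy of -43.4 kcal/mol in electronic energy between the separate, relaxed molecules of the two sides at ωB97X-D/6-311+G(d,p)//B3LYP-D3(BJ)/def2-SVP in the gas phase. The list closes with a reaction energy of -41.1 kcal/mol in electronic energy between the separate, relaxed molecules of the two sides at ωB97X-D/def2-TZVP//B3LYP-D3(BJ)/def2-SVP in the gas phase.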